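`C[C:1](C)=[O+:4][O-:5].Clc1ccc(C[NH2:6])cc1`

Two bonds have to form, C1-N6 and O5-H6, and one has to break, N6-H6, in the step `C[C:1](C)=[O+:4][O-:5].Clc1ccc(C[NH2:6])cc1>>C[C:1](C)([O:4][OH:5])[NH:6]Cc1ccc(Cl)cc1`.

The step drawn here, read from left to right, is an addition of an N-H bond across a carbonyl oxide.

On the left stands `C[C:1](C)=[O+:4][O-:5]`. C1 carries two methyl groups and a double bond to O4. O4 bears a formal positive charge and a single bond to O5, which bears a formal negative charge. The partner is `Clc1ccc(C[NH2:6])cc1`, in which N6 carries H6, another hydrogen and a methylene group. That methylene group is joined to a benzene ring with a chlorine atom at the opposite ring position. C1 and O5 stand at the two ends of the chain of three atoms C1, O4, O5, and the partner brings one atom to each end: N6 goes to C1 and H6 goes to O5.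

On the right stands `C[C:1](C)([O:4][OH:5])[NH:6]Cc1ccc(Cl)cc1`. There C1 holds N6, O4 and the two methyl groups, and the chain runs from C1 through O4 and O5 to H6. C1-O4 drops to a single bond. The ring and the chlorine atom stay as drawn on both sides.

Two things are open: where the transition state lies on the path, and in what sequence the bonds change. Energies and bond orders enter from here on. The setting, unless another is named: electronic energy, B3LYP-D3(BJ)/def2-SVP, the gas phase, with a barrier measured from the complex of the two partners. By bond order is meant the Wiberg bond order in the IAO basis.

Where on the path does the transition state lie? The transition state is reached at 27% of the stretch of the path in which the bonds change. In the calculation, with C1, N6, O5 and H6 as the atoms to look at, 26% of the way along the stretch of the path in which the bonds change, the electronic energy at B3LYP-D3(BJ)/def2-SVP in the gas phase lies 4.8 kcal/mol above the complex of the two partners; C1-N6 measures 2.13 Å (bond order 0.30), O5-H6 measures 1.88 Å (0.10), N6-H6 measures 1.04 Å (0.82).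

How high is the barrier? The climb comes out as a 4.8 kcal/mol barrier above the complex of the two partners, in electronic energy at B3LYP-D3(BJ)/def2-SVP in the gas phase. Beside it stands a 4.0 kcal/mol barrier above the complex of the two partners, in electronic energy at ωB97M-V/def2-TZVP//B3LYP-D3(BJ)/def2-SVP in the gas phase.

How far have the bond changes come at the transition state? Judged by how far the bond changes have come at the transition state, 15% on average (under 40% early, over 60% late), the transition state is early; the per cent of the stretch says where it lies on the way, which is another measure.

Which of the changing bonds has come furthest there? At the transition state, C1-N6 is further along than O5-H6, and C1-N6 is further along than N6-H6 at the transition state. At the transition state, N6-H6 and O5-H6 are about equally far along.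

Do the bonds change together or one after the other? Along the path C1-N6 changes before O5-H6, and along the path O5-H6 and N6-H6 change together.

Where on the stretch does each bond reach half of its change? C1-N6 has made half of its change by 47% of the stretch of the path in which the bonds change, O5-H6 has made half of its change by 74% of that stretch and N6-H6 has made half of its change by 74% of that stretch. The path runs in two stages through a single transition state, with no minimum between them.

The bond to look at next is O5-H6: 96% of the way along the stretch of the path in which the bonds change, the electronic energy at B3LYP-D3(BJ)/def2-SVP in the gas phase lies 22.8 kcal/mol below the complex of the two partners; C1-N6 measures 1.52 Å (bond order 0.95), O5-H6 measures 1.00 Å (0.73), N6-H6 measures 1.70 Å (0.15).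

The point at 96% of that stretch is not the path's end: its energy stands 5.7 kcal/mol above the minimum at the product end of the path. The calculation gives a -28.5 kcal/mol reaction energy between the minima at the two ends of the path, in electronic energy at B3LYP-D3(BJ)/def2-SVP in the gas phase.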